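Look at the groups in `CC(C)(c1cccc(F)c1)[C:9]#[CH:7].C[S:6][OH:1]>>CC(C)(c1cccc(F)c1)/[CH:9]=[CH:7]/[S@@:6](C)=[O:1]`. C9 of the triple bond carries a quaternary carbon with two methyl groups and a fluorophenyl ring, and C7, the terminal carbon, carries only its hydrogen. In the other molecule, S6 bears a methyl group and O1, and O1 bears H1.

As drawn, from left to right, this step is a syn addition of a sulfenic acid to an alkyne over five centres, giving the vinyl sulfoxide.

Partner A is `[CH:7]#[C:9]C(C)(C)c1cccc(F)c1`, which bears C7 and C9, and partner B is `C[S:6][OH:1]`, which bears O1, S6 and H1.

Which bonds have to change? O1-H1 breaks, while C9-H1 and C7-S6 form. The triple bond ends as a double bond, and the sulfur ends up bonded to the terminal carbon and doubly bonded to oxygen.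

How long are the three reacting bonds at the saddle point? The optimised structure has C9-H1 at 1.46 Å and C7-S6 at 2.35 Å and O1-H1 at 1.16 Å at the transition state.

How far has each bond come? To follow that, note that bond orders are Wiberg bond orders in the IAO basis and charges are IAO charges, at B3LYP-D3(BJ)/def2-SVP. For the hydrogen arriving on carbon, C9-H1 has covered 37% of the way to its product bond order at the transition state. For the new sulfur link, C7-S6 has covered 46% of the way to its product bond order. On the oxygen side, O1-H1 has covered 38% of the way to its product bond order.

Where does this point lie between reactant and product? On average the three forming and breaking bonds stand at 40% of their change in bond order, and the transition state is central.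

What does H1 do on its way across? Along the path O1-H1 and C9-H1 change together, and the path runs in one stage.

Which partner gives electrons? In the computed structure, partner B has given up 0.17 e of charge at the transition state, and partner A has taken up 0.17 e of charge at the transition state. Which pairing of frontier orbitals lies closer? The gap from the HOMO of partner A to the LUMO of partner B at B3LYP-D3(BJ)/def2-SVP, 6.7 eV, is larger than the gap from the HOMO of partner B to the LUMO of partner A at B3LYP-D3(BJ)/def2-SVP, 5.5 eV.

Energies come next. Unless something else is named, barriers are counted from the separated molecules and given in electronic energy, in the gas phase, at ωB97X-D/def2-TZVP//B3LYP-D3(BJ)/def2-SVP.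

What does it cost to bend each partner into shape? The electronic distortion energy of partner A at B3LYP-D3(BJ)/def2-SVP in the gas phase, 18.5 kcal/mol, and that of partner B, 18.5 kcal/mol, are about the same. Set against that cost stands an electronic interaction energy of -28.5 kcal/mol between the two distorted partners at the transition state at B3LYP-D3(BJ)/def2-SVP in the gas phase.

How high is the climb? The calculation gives a barrier of 14.7 kcal/mol at ωB97X-D/def2-TZVP//B3LYP-D3(BJ)/def2-SVP in the gas phase, in electronic energy, above the separated molecules.

And where does the step end? It closes with a reaction energy of -33.0 kcal/mol at ωB97X-D/def2-TZVP//B3LYP-D3(BJ)/def2-SVP in the gas phase, in electronic energy, between the separate, relaxed molecules of the two sides.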